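`O/[CH:5]=[C:4](\[NH2:8])[CH:9](O)O`

A hydroxyl group on C5, an amino group on C4 and two hydroxyl groups on C9: these are the groups that the drawing places at the reacting atoms, `O/[CH:5]=[C:4](\[NH2:8])[CH:9](O)O>>O[CH:5]([C-:4]=[NH2+:8])[CH:9](O)O`.

The bonds that change in this step: a carbon-carbon bond forms, a carbon-carbon bond breaks, a carbon-nitrogen single bond becomes a double bond and a carbon-carbon double bond becomes a single bond; the members of its class, steps that start from one molecule, drawn from a public data set and recomputed here, share this pattern.

The sorting looks at the changing bonds and at which of them share an atom, at nothing beyond in the molecule; the members hold up to 10 non-hydrogen atoms.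

What is the reactant? It is an open chain of three carbons with C4 in the middle, C5 at one end and C9 at the other. A double bond joins C5 and C4, and a single bond joins C4 and C9. C5 and C9 bear one hydrogen each, N8 bears two, and C4 bears none.

Which bonds change between these atoms? The carbon C9 changes its neighbour: C9-C5 forms and C9-C4 breaks. In the same step C4-N8 rises to a double bond and C4-C5 drops to a single bond.

What is new in the product? The chain has C5 in the middle, with C4 and C9 at its ends, and C5 is bonded to C4, C9, its hydroxyl group and its hydrogen. C4 is bonded to C5 and N8 alone and bears a formal negative charge. N8 bears a formal positive charge.

B3LYP-D3(BJ)/def2-SVP, gas phase, for energies, geometries and harmonic frequencies alike; in this class one molecule passes through the saddle point, and both barriers count from the minimum at the reactant end of the path.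

A barrier with zero-point energy is the electronic barrier plus the change in the energy that vibrations retain at absolute zero.

A correction of -2.1 kcal/mol leads from this step's barrier of 69.7 kcal/mol in electronic energy to 67.6 kcal/mol with zero-point energy.

The class is counted over 110 steps: their median correction is -2.0 kcal/mol, and four in five of them fall between -2.6 kcal/mol and -1.6 kcal/mol; the step told here lies inside that range.

An estimate for a further step of the class: its electronic barrier with 2.0 kcal/mol taken off, give or take 0.6 kcal/mol; at least four counted steps in five bear that out.

Checked on this step itself: 67.7 kcal/mol from the rule, 67.6 kcal/mol from the calculation, a distance of 0.1 kcal/mol, inside the margin.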